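Ethoxycarbonyl member: `CCOC(=O)[C:5](=[O:1])[CH:10]=[C:8]=[O:4].[CH2:3]=[O:6]>>CCOC(=O)[C:5]1=[CH:10][C:8](=[O:4])[O:6][CH2:3][O:1]1`

Trifluoromethyl member: `FC(F)(F)[C:5]([CH:10]=[C:8]=[O:4])=[O:1].[CH2:3]=[O:6]>>FC(F)(F)[C:5]1=[CH:10][C:8](=[O:4])[O:6][CH2:3][O:1]1`

As drawn, from left to right, either reaction is a [4+2] cycloaddition of an alpha-oxoketene with a carbonyl compound to a 1,3-dioxin-4-one.

One thing differs between the two drawings: the group on C5, an ethoxycarbonyl group in the ethoxycarbonyl member and a trifluoromethyl group in the trifluoromethyl member. All the other reacting atoms carry the same labels in both. The left-hand molecule in each is the alpha-oxoketene, with O1 doubly bonded to C5 as a ketone, C10 bearing one hydrogen, and the ketene unit running C10, C8, O4. Its partner is formaldehyde, C3 doubly bonded to O6. Two bonds form in both members: O1-C3 and C8-O6. No bond breaks outright as drawn. Instead, C3-O6 drops to a single bond, O1-C5 drops to a single bond, C10-C8 drops to a single bond, and C5-C10 rises to a double bond. O4 stays on C8 as a carbonyl oxygen. Now the position of the changed group: C5 forms no new bond itself, but it is bonded to O1 and C10, and both of those bonds change order. The group stands one atom away from O1, where a new bond forms. Each product is a six-membered ring with two oxygens in it and a methylene between them. Going round it: C5, O1, C3, O6, C8, C10.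

At 1.0 kcal/mol or less a gap counts as too close to call; either member's barrier starts from the separated molecules; every barrier below is an electronic energy in the gas phase; the energies at both levels rest on the geometries optimised at B3LYP-D3(BJ)/def2-SVP. For the ethoxycarbonyl member the barrier at M06-2X/def2-TZVP is 5.7 kcal/mol, for the trifluoromethyl member it is 3.0 kcal/mol, a gap of 2.7 kcal/mol with the trifluoromethyl member as the lower. The ethoxycarbonyl member's barrier stands at 4.9 kcal/mol and the trifluoromethyl member's at 2.3 kcal/mol at ωB97M-V/def2-TZVP: the trifluoromethyl member has the lower barrier, by 2.6 kcal/mol. The change from M06-2X/def2-TZVP to ωB97M-V/def2-TZVP moves the ethoxycarbonyl member's barrier by -0.8 kcal/mol and the trifluoromethyl member's by -0.7 kcal/mol; the trifluoromethyl member's barrier less the ethoxycarbonyl member's makes a gap of -2.7 kcal/mol before the change and of -2.6 kcal/mol after, a move of 0.1 kcal/mol. With 628 pairs of 377 reactions of this class counted, a gap moves by 0.3 kcal/mol in the median where a barrier moves by 1.3 kcal/mol (sizes alone), and by 0.6 kcal/mol or less in eight pairs of ten; among the 302 pairs with a called gap at M06-2X/def2-TZVP the order is the same at ωB97M-V/def2-TZVP for 245, the other way round for none and too close to call for 57; this pair is one of those counted. Turning to a further pair of the class, the estimate of the gap at ωB97M-V/def2-TZVP is the gap at M06-2X/def2-TZVP, to within 0.6 kcal/mol in eight cases of ten; a barrier by itself moves by 1.3 kcal/mol in the median, at least twice as far as a gap (0.3 kcal/mol); none of these numbers says how accurate either level is. This pair's gap moves by 0.1 kcal/mol, within the allowance of 0.6 kcal/mol; the order of the two holds, with the trifluoromethyl member the lower at M06-2X/def2-TZVP as at ωB97M-V/def2-TZVP.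

How often such an estimate holds was counted on some computed cases of the class; for further cases it may hold less often.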